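The bonds to make and the bonds to break, by atom label, come straight off the drawing: `CC[N:6]=[N+:8]=[N-:5].COCC[C:1]#[CH:7]>>CC[n:6]1[n:8][n:5][cH:7][c:1]1CCOC`. The step drawn here, read from left to right, is a 1,3-dipolar cycloaddition of an azide to an alkyne. Two bonds are new on the product side, N6-C1 and N5-C7, and they join the two molecules. On the left stand two separate molecules. One is ethyl azide, a chain of three nitrogens in which N6 carries the ethyl group, N8 in the middle carries the formal plus charge and N5 at the other end carries the formal minus charge. The other is a terminal alkyne with the triple bond C1-C7: C7 carries one hydrogen, and C1 carries a two-carbon chain that ends in a methoxy group. On the right stands one molecule, a triazole, with a five-membered ring of N6, N8, N5, C7 and C1 and no formal charges. No pair of atoms joined on the left comes apart, so no bond is gone outright. C1-C7 is drawn triple on the left, N6-N8 and N8-N5 are drawn double there, and all three are ring bonds on the right. The two substituents sit on neighbouring ring atoms, N6 and C1, and the ring's one hydrogen is on C7.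

Only the level of the energy changes: the geometries are those of B3LYP-D3(BJ)/def2-SVP; reaction energies are differences between the separate, relaxed molecules of the two sides; all energies are electronic energies in the gas phase. At B3LYP-D3(BJ)/def2-SVP this step's reaction energy is -77.4 kcal/mol; at B3LYP-D3(BJ)/def2-TZVP it is -68.0 kcal/mol: a shift of +9.4 kcal/mol. In this class, with 427 steps counted, shifts run from +7.1 kcal/mol to +9.3 kcal/mol in eight cases of ten, with a median of +8.2 kcal/mol; this step, one of those counted, lies over that span. On a further step of the class, the reaction energy at B3LYP-D3(BJ)/def2-TZVP is estimated as the one at B3LYP-D3(BJ)/def2-SVP plus 8.2 kcal/mol; the margin is 1.1 kcal/mol, as far as that span reaches from the median; it is the shift's spread that the margin measures: how near either level comes to the true value is another matter. Applied to this step, the rule turns -77.4 kcal/mol into -69.2 kcal/mol (plus 8.2 kcal/mol), where B3LYP-D3(BJ)/def2-TZVP gives -68.0 kcal/mol; the difference, 1.2 kcal/mol, is outside the margin.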